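`COC(=O)c1ccc([C:8]#[N+:5][CH-:6][C:7](C)=[CH2:3])cc1>>COC(=O)c1ccc([C:8]2=[N:5][CH:6]=[C:7](C)[CH2:3]2)cc1`

`CC[C:8]#[N+:5][CH-:6][C:7](C)=[CH2:3]>>CC[C:8]1=[N:5][CH:6]=[C:7](C)[CH2:3]1`

One class holds both reactions shown: taken from left to right as drawn, either one is a 1,5-electrocyclisation of a C-vinyl nitrile ylide.

The single change between the two structures is the group on C8: the 4-(methoxycarbonyl)phenyl member carries a 4-(methoxycarbonyl)phenyl group there, and the ethyl member carries an ethyl group. On the left-hand side of each member stands an open chain of the atoms C8, N5, C6, C7 and C3, with a formal positive charge on N5 and a formal negative charge on C6. In this chain, C8 and N5 are joined by a triple bond, and C7 and C3 by a double bond. On the right-hand side of each member stands a five-membered ring with no formal charges. Its atoms run C8, N5, C6, C7, C3 and back to C8. The new bond is C8-C3, which closes the ring, and no link between two atoms is gone. C6-C7 rises to a double bond and C7-C3 drops to a single bond, while C8-N5, a triple bond on the left-hand side, is a double bond on the right-hand side. The changed group is bonded directly to C8, an atom whose bonds change. On the left-hand side C8 is the chain end at the triple bond; on the right-hand side it is the ring atom that holds the new bond to C3 and the double bond to N5, with the group outside the ring.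

The same structures, optimised at B3LYP-D3(BJ)/def2-SVP, are used for both kinds of energy, and the harmonic frequencies come from that level; lower means more negative or less positive, and a lower member is named only where the two differ by more than 1.0 kcal/mol; either member's reaction energy is a difference between the reactant and the product, each at its lowest located minimum: right-hand side less left-hand side; the four reaction energies are computed at B3LYP-D3(BJ)/def2-SVP for the gas phase; in the free energies the temperature is 298.15 K and each molecule is an ideal gas at 1 atm.

In electronic energy the reaction energy of the 4-(methoxycarbonyl)phenyl member is -43.3 kcal/mol and that of the ethyl member -41.4 kcal/mol: the 4-(methoxycarbonyl)phenyl member is lower in reaction energy by 1.9 kcal/mol.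

The reaction energies in free energy are -39.4 kcal/mol (the 4-(methoxycarbonyl)phenyl member) and -38.0 kcal/mol (the ethyl member), so that the 4-(methoxycarbonyl)phenyl member lies 1.4 kcal/mol lower.

Run the ethyl member's reaction forwards and the 4-(methoxycarbonyl)phenyl member's backwards, on paper: the energy of that exchange is the ethyl member's reaction energy less the 4-(methoxycarbonyl)phenyl member's.

Between electronic energy and free energy the shifts in reaction energy are +3.9 kcal/mol for the 4-(methoxycarbonyl)phenyl member, +3.4 kcal/mol for the ethyl member; the difference reads +1.9 kcal/mol in electronic energy and +1.4 kcal/mol in free energy and so changes by 0.5 kcal/mol.

In this class, where 112 pairs of 98 reactions are counted, one reaction energy shifts by 3.9 kcal/mol and a pair's difference by 0.6 kcal/mol (median sizes); in eight pairs out of ten the difference changes by 1.1 kcal/mol at most; 81 pairs can be ranked in electronic energy, and in free energy the ranking is unchanged in 78, reversed in none and lost, as too close, in 3; this pair is part of that count.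

For one more pair from the class, take the difference in free energy to be its value in electronic energy: within 1.1 kcal/mol of that value eight times out of ten; the lower member stays the lower in 78 of 81 pairs that can be ranked; for a single reaction energy the median shift is 3.9 kcal/mol, two times the difference's 0.6 kcal/mol or more; the accuracy of the harmonic treatment is not what these counts test.

This pair's own difference changes by 0.5 kcal/mol between the two settings, within the rule's 1.1 kcal/mol; the 4-(methoxycarbonyl)phenyl member stays the lower member, in electronic energy and in free energy.

How often such an estimate holds was counted on some computed cases of the class; for further cases it may hold less often.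

With the geometries unchanged, a better level, ωB97M-V/def2-TZVP, gives electronic reaction energies of -51.0 kcal/mol for the 4-(methoxycarbonyl)phenyl member and -49.9 kcal/mol for the ethyl member.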